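In `Clc1ccc([N:7]=[N+:8]=[N-:6])cc1.C[C:3]#[C:2]Br>>C[c:3]1[n:7](-c2ccc(Cl)cc2)[n:8][n:6][c:2]1Br`, the bonds that have to be made are N7-C3 and N6-C2, and the triple bond C3-C2 is the one lost as drawn. As drawn, from left to right, this step is a 1,3-dipolar cycloaddition of an azide to an alkyne. The left side holds two molecules. One is para-chlorophenyl azide, `[N-:6]=[N+:8]=[N:7]c1ccc(Cl)cc1`, whose chain of three nitrogens runs N7, N8, N6, with N7 bonded to the benzene ring, a formal positive charge on N8 and a formal negative charge on N6. The other is bromopropyne, `C[C:3]#[C:2]Br`, a three-carbon alkyne whose triple bond joins C3, which bears the methyl group, to C2, which bears the bromine. The right side holds one molecule, the triazole `C[c:3]1[c:2](Br)[n:6][n:8][n:7]1-c1ccc(Cl)cc1`. Its ring has five members, three nitrogens and two carbons, and no atom of this molecule carries a formal charge. The drawing pairs the ends in one way: N7, with its aryl group, is the nitrogen that meets the methyl-bearing carbon, and N6, which has no substituent, is the one that meets the bromine-bearing carbon. The two alkyne carbons are still bonded to each other on the right, now by a ring bond. The chain of three nitrogens makes up the other side of the ring. The level is B3LYP-D3(BJ)/def2-SVP in the gas phase, for geometries and harmonic frequencies too; the class is one in which two molecules become one; the two reaction energies told here are taken between the separate, relaxed molecules of the two sides, as the product side's energy less the reactant side's; each species counts as an ideal gas at 1 atm, 298.15 K. This step's reaction energy is -72.3 kcal/mol in electronic energy and -55.2 kcal/mol in free energy: a correction of +17.1 kcal/mol. Two molecules end as one, so free motion has turned into vibration: the entropy term alone comes to +14.1 kcal/mol; beside the entropy term stands +3.0 kcal/mol of zero-point energy and thermal enthalpy. Over all 22,021 computed steps in which two molecules become one, whatever their class, none larger than 28 non-hydrogen atoms, +18.1 kcal/mol is the median correction, and from +16.1 kcal/mol to +19.7 kcal/mol lie four in five; a step of an unknown class can go by this: add 18.1 kcal/mol to its electronic reaction energy, give or take 2.0 kcal/mol. That count is mostly of cycloadditions, though, and a whole class of any kind can lie outside its margin, often at about 15 kcal/mol. Within the class, over 427 counted steps, the correction has its median at +18.3 kcal/mol; +16.9 kcal/mol to +19.8 kcal/mol holds four of five; this step lies inside that range. With the class known, add 18.3 kcal/mol to a further step's electronic reaction energy to get the one in free energy, with a margin of 1.5 kcal/mol, that range's farthest reach from its median; it is the correction's spread that the margin measures: how accurate the reaction energy is at this level is another matter. Here the rule by the count of molecules yields -54.2 kcal/mol and the calculation -55.2 kcal/mol: a gap of 1.0 kcal/mol, inside that rule's margin of 2.0 kcal/mol. The class's rule, worked likewise: -72.3 kcal/mol plus 18.3 kcal/mol gives -54.0 kcal/mol, 1.2 kcal/mol from the computed -55.2 kcal/mol, inside the class's margin of 1.5 kcal/mol; the nearer estimate is the coarser one.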